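Notes to self, reading the drawing for what sits at the reacting atoms: `COC[C@@H]1C[C@H:7]2[CH:4]=[N:9][C@@H:1]1[N:2]=[N:8]2>>COC[C@@H]1C[CH:7]=[CH:4][N:9]=[CH:1]1.[N:8]#[N:2]`. The step drawn here, read from left to right, is a retro-Diels-Alder loss of dinitrogen from the bicyclic adduct of an azine and an alkene. C1 and C7 are the bridgeheads of `COC[C@@H]1C[C@H:7]2[CH:4]=[N:9][C@@H:1]1[N:2]=[N:8]2`, each with one hydrogen. Next to C1 sits the ring carbon carrying the methoxymethyl group, next to C7 sits a methylene, and those two carbons are bonded to each other, making one two-atom bridge. The second bridge is N2 and N8, double bonded, with N2 on C1 and N8 on C7. The third is N9 and C4, double bonded, with N9 on C1 and C4 on C7; C4 bears one hydrogen. Any two bridges plus the bridgeheads make a six-membered ring. C1 carries two nitrogens, N2 and N9. C7-N8 breaks and N2-C1 breaks; N2 and N8 leave as `N#N`, their bond now triple. C7-C4 rises to a double bond, C1-N9 rises to a double bond, and N9-C4 drops to a single bond. New in `COC[C@H]1[CH:1]=[N:9][CH:4]=[CH:7]C1`: one six-membered ring with N9 as its sole nitrogen, C1 and C7 each bearing a double bond where the bond to the lost nitrogen stood. The geometries come from B3LYP-D3(BJ)/def2-SVP; the barriers, electronic energies in the gas phase, count from the reactant at its lowest located minimum. 9.1 kcal/mol at B3LYP-D3(BJ)/def2-SVP, 12.8 kcal/mol at ωB97M-V/def2-TZVP: this step's barrier moves by +3.7 kcal/mol between the two. Over 376 steps of the class, computed alike, that change has a median of +3.3 kcal/mol; its middle eight tenths run from +2.8 kcal/mol to +3.8 kcal/mol: this step lies inside that span. For a next step computed alike expect the barrier at ωB97M-V/def2-TZVP within 0.5 kcal/mol of its barrier at B3LYP-D3(BJ)/def2-SVP plus the class's median: in the class itself that held for eight of ten or more of the steps. If nothing is added, this step's barrier at B3LYP-D3(BJ)/def2-SVP is 3.7 kcal/mol off the one at ωB97M-V/def2-TZVP; with the median added the sum reads 12.4 kcal/mol and misses by 0.4 kcal/mol: within the allowance. The 376 steps counted include this step.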